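Two bonds have to be made and one broken in `[H]/[N:8]=[C:6](N)/[N:1]=[N:3]/C.[OH2:9]>>C[N:3]([N:1]=[C:6](N)[NH2:8])[OH:9]`. N8-H9 forms, N3-O9 forms and O9-H9 breaks. Water is split across the chain of N3, N1, C6 and N8: H9 goes to one end and O9 to the other.

What happens to the bonds along that chain? N3-N1 drops to a single bond, C6-N1 rises to a double bond and C6-N8 drops to a single bond. N3 keeps its methyl group and takes on the hydroxyl group, while C6 keeps its amino group. N8 carries one hydrogen in the reactant and two in the product.

Where do the structures behind the energies come from? The saddle point and the minima on both sides were optimised at B3LYP-D3(BJ)/def2-SVP in the gas phase, and every other level here is a single point on those geometries. At the saddle point, the reacting atoms H9, O9, N3, N1, C6 and N8 form a ring of six atoms.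

Two things remain open. What barrier does each level give for this saddle point? And how far does each single point stand from the geometry's own level?

Take the barriers. What follows is electronic energy at B3LYP-D3(BJ)/def2-SVP in the gas phase wherever nothing else is named, with each barrier counted from the separated molecules. On that footing, the calculation finds a barrier in electronic energy above the separated molecules at B3LYP-D3(BJ)/def2-SVP in the gas phase that comes to 16.4 kcal/mol. The first single point returns a barrier in electronic energy above the separated molecules at B3LYP/def2-SVP//B3LYP-D3(BJ)/def2-SVP in the gas phase that comes to 19.6 kcal/mol. Moving to another functional and another basis set, the calculation yields a barrier in electronic energy above the separated molecules at M06-2X/def2-TZVP//B3LYP-D3(BJ)/def2-SVP in the gas phase that comes to 29.1 kcal/mol. The last single point comes out as a barrier in electronic energy above the separated molecules at ωB97M-V/def2-TZVP//B3LYP-D3(BJ)/def2-SVP in the gas phase that comes to 27.4 kcal/mol.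

Now for the shifts, in the same sequence of levels. The dispersion term comes first: at B3LYP-D3(BJ)/def2-SVP, in electronic energy, the D3(BJ) dispersion term lowers the barrier, counted from the separated molecules, by 3.2 kcal/mol. The next single point has its own shift: going from B3LYP-D3(BJ)/def2-SVP to M06-2X/def2-TZVP//B3LYP-D3(BJ)/def2-SVP, in electronic energy in the gas phase, raises the barrier, counted from the separated molecules, by 12.7 kcal/mol. The sequence closes with the remaining single point: going from B3LYP-D3(BJ)/def2-SVP to ωB97M-V/def2-TZVP//B3LYP-D3(BJ)/def2-SVP, in electronic energy in the gas phase, raises the barrier, counted from the separated molecules, by 11.0 kcal/mol.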